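The forecaster could see the drawn structures and the bonds that change; it could see no number of the calculation. The reaction as drawn is `N(/Nc1c(Cl)c([nH]nc1)=O)=C/c1cc([c:5](cc1)[O-:8])[N+]([O-])=O.c1(F)ccc(cc1)[CH2:9][Br:4]>>c1c(F)ccc(c1)[CH2:9][O:8][c:5]1c([N+]([O-])=O)cc(cc1)/C=N\Nc1cn[nH]c(=O)c1Cl.[Br-:4]`. In the substrate, O8 carries the negative charge and is bonded to C5 of a ring, and a nitro group stands on the ring carbon next to C5. In the fluorobenzyl bromide, C9 is a methylene carbon bonded to Br4, on a ring with fluorine in the para position. O8-C9 forms and C9-Br4 breaks, and bromide is the second product. The step is a substitution of halide by an aryloxide.

The forecaster reasoned that O8 would be a weak nucleophile for an oxyanion. The forecaster argued that the nitro group would pull charge strongly from O8 and that much of this stabilisation would have to be given up at C9. The forecaster judged that the benzylic carbon and the bromide leaving group should help. It reasoned that some binding between the two partners would be lost at the transition state, and that this would raise the barrier. The forecaster concluded that these factors should balance in one figure for the barrier.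

For the geometry, a stabilised nucleophile and a limited driving force would give a transition state that is not especially early, the forecaster reasoned. It pictured a benzylic structure with the bromide departing. The forecaster concluded that C9-Br4 should stretch beyond its normal length and that O8-C9 should stand above its final length.

The source of both energies and geometries is OrbMol v2, a neural network potential. In what follows, the scale is gas-phase electronic energy, from the complex of the two partners, where nothing else is named. The computation yields a barrier of 21.9 kcal/mol. The blind guess of 15.0 kcal/mol for the barrier was 6.9 kcal/mol too low. The barrier is that of a single starting conformer.

Now the structure of the saddle point. The three reacting atoms are set at an angle O8-C9-Br4 of 164° at the transition state. For the description of its bonding, GFN2-xTB yielded charges and Wiberg bond orders. The substrate has given up charge at the saddle point, and the fluorobenzyl bromide has taken up charge at the transition state. Around C9, the two drawn changes appear as a bond order of 0.41 for O8-C9 at the transition state and a bond order of 0.35 for C9-Br4. On the ring side of the oxygen stands a bond order of 1.32 for C5-O8.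

Next, the leaving bromide. The optimised structures show C9-Br4 of length 1.98 Å at the reactant end and a C9-Br4 distance of 2.66 Å at the transition state. The guess of 2.40 Å for C9-Br4 was 0.26 Å too short.

That leaves the new bond to oxygen. The computed structures carry an O8-C9 distance of 1.45 Å at the product end of the path and an O8-C9 distance of 1.89 Å at the transition state. The guess of 2.00 Å for O8-C9 proved 0.11 Å too long. The potential aims to copy ωB97M-V/def2-TZVPD.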